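We begin with what changes: `[RhH:4]<-1(<-[CH:1](=[CH2:3]1)Cc1ccc(c(OC)c1)OC(c1c[nH]c2ccccc12)=O)(<-[C-]#[O+])(<-[C-]#[O+])<-[P](C)(C)C>>[Rh:4](<-[C-]#[O+])(<-[C-]#[O+])([C@H:1]([CH3:3])Cc1cc(c(OC(=O)c2c[nH]c3ccccc32)cc1)OC)<-[P](C)(C)C`. As drawn, C3-H4 forms, and Rh4-H4 and Rh4-C3 break. The step is a hydride shift from rhodium to the end carbon of a bound alkene. An arrow marks a ligand atom that lends electrons to the metal, and arrows from neighbouring carbons stand together for one side-on hold. The source of both energies and geometries is a neural network potential named OrbMol v2. On the board we find a hydride, H4, and a side-on alkene, C1 and C3, both held on Rh4. The ligands of Rh4 at the start include trimethylphosphine and two carbon monoxide ligands. C1 carries a methylene link to a benzene ring, and that ring bears a methoxy group and, on the neighbouring ring carbon, an indole ester. The alkene starts turned across the bond from Rh4 to H4 and must line up on the way. In the end form Rh4 holds C1 by a single bond, C3 has become a methyl group, and both carbon monoxides and the phosphine stay on the metal.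

The forecaster had the structures, the kind of step and a remark on the starting form, and no number. It took the turn of the alkene to be the main toll, as turning cost the metal part of its back-donation and the strongly accepting carbonyls made that loss felt, while the hydride itself seemed an easy traveller, its spherical orbital migrating readily. It reasoned that delivery to the end carbon left the metal on the substituted carbon, where the benzylic-type substituent crowded the phosphine and carbonyls and pushed the barrier a little above that of the linear route. The remote indole ester and methoxy groups were set aside as minor, apart from a possible loss of weak dispersion contacts. For the product it pictured a square-planar alkyl, perhaps with a weak agostic contact, and it weighed the new carbon-hydrogen and metal-carbon bonds against a crowded branched alkyl and a lost coordination site, which left only a modest release of energy. It placed the saddle point early or midway along the path and hydride-like, with the metal-hydrogen bond stretched only slightly.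

Now we turn to the calculation, and we follow the travelling hydrogen first. Rh4-H4 passes from 1.56 Å in the reactant form to 1.62 Å in the transition structure. The forecast of 1.62 Å for Rh4-H4 in the transition state met the computed value. C3-H4 runs from 1.61 Å at the saddle point to 1.09 Å in the product form. The forecast of 1.80 Å for C3-H4 in the transition state lay 0.19 Å too long. Next we look at how the metal holds the carbons. At the saddle point Rh4-C3 measures 2.24 Å, and at the saddle point Rh4-C1 measures 2.14 Å. C1-C3 runs from 1.39 Å in the reactant form to 1.43 Å in the transition state and to 1.53 Å in the product form. We finish the geometry with the angles around the moving hydrogen. The angle C1-Rh4-H4 is 77° at the saddle, and at the transition state the angle Rh4-H4-C3 comes to 88°. One arrangement of the ligands was computed. OrbMol v2 imitates ωB97M-V/def2-TZVPD, and a small network trained at this level on similar steps corrected its electronic energies. With that settled, we write the energies on the board. Energies are gas-phase electronic energy, counted from the starting form. The path climbs to a saddle point 16.7 kcal/mol above the start. The barrier belongs to one starting conformer. The forecast of 12.0 kcal/mol for the barrier lay 4.7 kcal/mol too low. The end lies 4.3 kcal/mol below the start. On the end minus the start the forecaster named -7.0 kcal/mol, which is 2.7 kcal/mol too low. The electronic energies include no zero-point energy, while a hydrogen moves in this step.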